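`CCC(=O)[N-:7][N+:1](C)=[CH2:3].C[Se][CH:2]=[CH2:5]>>CCC(=O)[N:7]1[N:1](C)[CH2:3][C@H:2]([Se]C)[CH2:5]1`

`CCC(=O)[N-:7][N+:1](C)=[CH2:3].C[CH:2]=[CH2:5]>>CCC(=O)[N:7]1[N:1](C)[CH2:3][C@@H:2](C)[CH2:5]1`

The two reactions drawn here belong to one class: read from left to right, each is a 1,3-dipolar cycloaddition of an azomethine imine to an alkene.

The methylseleno member and the methyl member start from the same azomethine imine. In it, N1 carries a methyl group and a formal positive charge and is drawn with a double bond to the methylene carbon C3; N7, bonded to N1, carries a formal negative charge and a propanoyl group. The other molecule in each member is a terminal alkene with the double bond C2-C5, in which C5 is the methylene end. In both reactions two new bonds form, C3-C2 and N7-C5, and as drawn neither reaction breaks a bond outright: C3-N1 drops to a single bond, and C2-C5 drops to a single bond. The one change between the members lies on C2, which is itself an atom of the new bond C3-C2: the methylseleno member has a methylseleno group there, attached through selenium, and the methyl member has a methyl group. C5 bears hydrogens alone. Each product is a neutral pyrazolidine, a five-membered ring running N7, N1, C3, C2, C5, with the propanoyl group on N7, the methyl group on N1, and the varied group on C2, now a stereocentre.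

The two barriers have the same kind of zero: the separated molecules; the level and the medium stay the same throughout: B3LYP-D3(BJ)/def2-SVP, in the gas phase; at 1.0 kcal/mol or less a gap counts as too close to call; one set of geometries, from B3LYP-D3(BJ)/def2-SVP, serves both kinds of energy, and the harmonic frequencies come from there too; to get the zero-point-corrected energy, the harmonic vibrations' zero-point energy is added to the electronic energy.

The methylseleno member's barrier stands at 5.8 kcal/mol and the methyl member's at 9.0 kcal/mol in electronic energy; the gap is 3.2 kcal/mol, and the lower barrier is the methylseleno member's.

In the zero-point-corrected energy one finds a barrier of 7.0 kcal/mol for the methylseleno member and of 10.7 kcal/mol for the methyl member: the methylseleno member has the lower barrier, by 3.7 kcal/mol.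

Going from electronic energy to the zero-point-corrected energy, the barrier of the methylseleno member moves by +1.2 kcal/mol, that of the methyl member by +1.7 kcal/mol; taken as the methyl member's barrier less the methylseleno member's, the gap is +3.2 kcal/mol in electronic energy and +3.7 kcal/mol in the zero-point-corrected energy, a move of 0.5 kcal/mol.

Taking the counted pairs of the class together, 105 pairs of 134 reactions, a barrier's move has a median size of 1.6 kcal/mol, a gap's move one of 0.2 kcal/mol, and eight of ten gaps move by no more than 0.5 kcal/mol; the order that is called in electronic energy, in 79 pairs, stands in the zero-point-corrected energy in 79, is turned round in none and is too close to call in none; the class's count takes in this pair too.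

If a further pair of this class is in question, carry the gap over from electronic energy to the zero-point-corrected energy unchanged and allow 0.5 kcal/mol, which covers eight cases of ten; a single barrier is another matter: its median move, 1.6 kcal/mol, is at least twice the gap's, 0.2 kcal/mol; the 0.5 kcal/mol comes from the spread of the gaps' moves and says nothing of the error of the harmonic treatment.

This pair's gap moves by 0.5 kcal/mol, within the allowance of 0.5 kcal/mol; the methylseleno member has the lower barrier in electronic energy and in the zero-point-corrected energy alike: the order holds.

How often such an estimate holds was counted on some computed cases of the class; for further cases it may hold less often.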